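`C=[C:5]([O:7]O)[CH:1](C)[C:4](=O)O`

I list the bonds. C4-O7 forms. C1-C4 breaks. C5-O7 breaks. Those are the three I have to account for, and I hold on to them.

Now I read the reactant, `C=[C:5]([O:7]O)[CH:1](C)[C:4](=O)O`. C1 carries a methyl group, one hydrogen, the acid carbon C4 and the vinylic carbon C5. C5 is doubly bonded to a terminal methylene group and holds O7, the inner oxygen of a hydroperoxy group. C4 is the carbon of a carboxylic acid group. So C4 and O7 sit on neighbouring carbons, C1 and C5.

What do the products look like? In `C=[C:5]=[CH:1]C` C5 has a double bond on each side, so C1-C5 rises to a double bond. In `O=[C:4](O)[O:7]O` the acid carbon C4 holds O7, and O7 keeps its outer oxygen. The acid group and the hydroperoxy group are joined to each other, and the carbon chain is left without them.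

Which atoms make up the reacting ring? C1, C4, O7 and C5. I count four, a ring of four atoms at the transition state.

My questions are these. How long are the three bonds at the saddle point? How far has each one changed? How much double-bond character does C1-C5 hold there? Which side does the saddle point look like?

The RGD1 data set gives the saddle point and the energies: electronic energies at B3LYP-D3/TZVP in the gas phase, each side as the set optimised it, each molecule on its own. Ours, on the set's geometries, are the bond orders (Wiberg, IAO basis) and the IAO charges, at B3LYP-D3(BJ)/def2-SVP. The set assigned the saddle point to this reaction with a trained classifier, and it reports no path followed from it at a DFT level.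

I take the geometry. The optimised saddle point has lengths of 1.61 Å for C4-O7 and 1.97 Å for C1-C4 and 1.94 Å for C5-O7 at the transition state.

Next, the shares of change. For the new bond, C4-O7 has made 61% of its change in bond order. For the two breaking bonds, C1-C4 has made 55% of its change in bond order, and C5-O7 has made 67% of its change in bond order. What is left in these two: the bond order of C1-C4 at the transition state, 0.42, is larger than that of C5-O7, 0.34.

Now the bond between the two carbons of the ring that stay joined. The calculation finds a bond order of 1.34 for C1-C5 at the transition state.

I want one figure for the whole ring: on average the three forming and breaking bonds stand at 61% of their change in bond order. On the side it looks like, the saddle point is late.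

Only now the energies. How high is the climb? The computed result is a barrier of 75.3 kcal/mol above the reactant. How do the two sides compare? The step has a reaction energy that comes to 29.0 kcal/mol. And for the way back there is a 46.3 kcal/mol reverse barrier above the separate products.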